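`C[C:7](=[O:6])[O:2][CH2:1][CH2:5]c1cccc(Cl)c1>>C[C:7]([OH:6])=[O:2].Clc1cccc([CH:5]=[CH2:1])c1`

`C[C:7](=[O:6])[O:2][CH2:1][CH2:5]c1ncco1>>C[C:7]([OH:6])=[O:2].c1coc([CH:5]=[CH2:1])n1`

The two reactions drawn here belong to one class: read from left to right, each is an ester pyrolysis (syn elimination of an acid from a carboxylic or carbonic ester).

Both reactions start from an acetate ester with the same reacting skeleton. The carbonyl carbon C7 bears a methyl group, the carbonyl oxygen O6 and the ester oxygen O2; O2 is joined to the methylene carbon C1, C1 to C5, and C5 holds the hydrogen H5 that is transferred. In both reactions the H5-O6 bond forms, while the H5-C5 and C1-O2 bonds break. The C5-C1 bond rises to a double bond, the O2-C7 bond rises to a double bond, and the C7-O6 bond drops to a single bond. The atoms C5, C1, O2, C7, O6 and H5 make up a ring of six atoms at the transition state. The one group that is changed stands on C5, a reacting atom itself, the carbon that gives up H5. In the 3-chlorophenyl member that group is a benzene ring with a chlorine atom meta to the ring carbon bonded to C5. In the oxazol-2-yl member it is a five-membered ring of one oxygen, one nitrogen and three carbons, bonded to C5 through the ring carbon between oxygen and nitrogen. Each reaction gives acetic acid, with the former H5 bonded to O6, and an alkene whose C5-C1 double bond carries the changed group.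

Two barriers that lie 1.0 kcal/mol or less apart count as too close to call; the numbers compared are electronic energies in the gas phase; the zero of both barriers is the reactant at its lowest located minimum; the energies at both levels rest on the geometries optimised at B3LYP-D3(BJ)/def2-SVP.

At B3LYP-D3(BJ)/def2-SVP the calculation gives 45.8 kcal/mol for the 3-chlorophenyl member and 42.9 kcal/mol for the oxazol-2-yl member: the oxazol-2-yl member has the lower barrier, by 2.9 kcal/mol.

For the 3-chlorophenyl member the barrier at ωB97M-V/def2-TZVP is 49.3 kcal/mol, for the oxazol-2-yl member it is 46.5 kcal/mol: the oxazol-2-yl member has the lower barrier, by 2.8 kcal/mol.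

The change from B3LYP-D3(BJ)/def2-SVP to ωB97M-V/def2-TZVP moves the 3-chlorophenyl member's barrier by +3.5 kcal/mol and the oxazol-2-yl member's by +3.6 kcal/mol; the gap, the oxazol-2-yl member's barrier less the 3-chlorophenyl member's, goes from -2.9 kcal/mol to -2.8 kcal/mol: a move of 0.1 kcal/mol.

With 154 pairs of 164 reactions of this class counted, the same change of level moves a barrier by 4.7 kcal/mol in the median and a pair's gap by 0.6 kcal/mol, sizes without sign; eight of ten gaps move by 1.1 kcal/mol or less; counted over the 102 pairs whose gap is called at B3LYP-D3(BJ)/def2-SVP: the same order at ωB97M-V/def2-TZVP in 92, the other order in none, too close to call in 10; this pair is one of those counted.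

When a further pair of the class is taken up, carry the gap over from B3LYP-D3(BJ)/def2-SVP to ωB97M-V/def2-TZVP unchanged and allow 1.1 kcal/mol, which covers eight cases of ten; the barriers themselves move at least twice as far: 4.7 kcal/mol in the median against 0.6 kcal/mol; these numbers are on the change of level alone, not on how true either level is.

For this pair the gap's move is 0.1 kcal/mol: within the 1.1 kcal/mol that covers eight cases of ten; the pair's order holds: the oxazol-2-yl member has the lower barrier at B3LYP-D3(BJ)/def2-SVP and at ωB97M-V/def2-TZVP.

How often such an estimate holds was counted on some computed cases of the class; for further cases it may hold less often.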